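A: The pyrimidinone ring, the oxygen ring fused to it, the carbon carrying methyl and phenyl, and the dioxaborolane ring all stay intact across this step: `[Cu:1]<-1([B:5]2OCCO2)(<-[P:2](C)(C(C)(C)C)C(C)(C)C)<-[CH2:3]=[C:4]12c1c([nH]cnc1O[C@@]2(c1ccccc1)C)=O>>[Cu:1](<-[P:2](C(C)(C)C)(C(C)(C)C)C)[C@:4]1([CH2:3][B:5]2OCCO2)[C@](C)(Oc2c1c(=O)[nH]cn2)c1ccccc1`.

B: What sits on the metal?

A: The ligands on Cu1 at the start include di-tert-butylmethylphosphine and a boryl group. The alkene C3-C4 also holds Cu1 side-on, with C3 a terminal methylene and C4 a member of the oxygen ring.

B: And what moves?

A: By the drawing, C3-B5 forms, and Cu1-B5 and Cu1-C3 break.

B: The step is an insertion of an alkene into a copper-boron bond that leaves copper on the inner carbon. In the end form, C3 is a methylene carrying the dioxaborolane, and Cu1 holds P2 and C4, now a quaternary carbon. The direction of addition was fixed by the drawing and not chosen by the calculation, and the direction with Cu1 on C3 is not told here.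

A: And the method?

B: Structures and energies were computed with OrbMol v2, which is a neural network potential; OrbMol v2 imitates ωB97M-V/def2-TZVPD, and a small network trained at that level on like steps corrected both geometries and energies. The complex was computed as a singlet throughout.

A: Only this step of the cycle was calculated. No other reactive group of the molecule was tested.

B: The forecaster was given the structures, the type of step, the method and a remark on the start, and no number. The forecaster noted that the start was already a side-on alkene complex, and it judged that the barrier held only the migration of the boryl group, with no cost for capturing the alkene. It reasoned that the electron-rich boryl group, with its empty boron orbital, attacked the unhindered terminal carbon C3 while copper slid onto the fully substituted C4. It expected the pyrimidinone ring and its carbonyl to polarise the alkene and to stabilise charge building on C4, which lowered the barrier. It judged that the crowded quaternary neighbour and the bulky phosphine opposed this only a little, since one phosphine left copper fairly open, and it settled on a modest barrier. It pictured an early to middling saddle point, with Cu1-B5 only moderately stretched. It reasoned that trading a weak copper-boron bond and an alkene double bond for a strong carbon-boron bond and a copper-carbon bond made the step clearly downhill, with tertiary crowding around copper trimming the gain a little.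

A: What did the calculation find for the energies?

B: Barriers are counted from the first minimum, as gas-phase electronic energy. The start faces a climb of 9.1 kcal/mol to the saddle point. The barrier is that of a single starting conformer. On the barrier the forecaster gave 10.0 kcal/mol, which is 0.9 kcal/mol too high. The calculation also gives 38.8 kcal/mol for the reverse step. Counted from the start, the final form is 29.7 kcal/mol lower. The guess for the end minus the start, -23.0 kcal/mol, proved 6.7 kcal/mol too high.

A: What does boron do on copper along the way?

B: In the reactant form Cu1-B5 is 2.05 Å, at the saddle point 2.04 Å. The guess of 2.13 Å for Cu1-B5 at the transition state proved 0.09 Å too long.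

A: Does Cu1 let go of C3?

B: Cu1-C3 passes from 2.02 Å through 1.97 Å at the saddle point to 2.84 Å. Cu1-C4 passes from 2.17 Å in the reactant form to 2.00 Å in the transition state and to 1.96 Å in the product form.

A: And the alkene carbons?

B: C4-C3 measures 1.48 Å in the transition structure, against 1.38 Å in the reactant form and 1.55 Å in the product form.

A: What happens at the phosphorus?

B: Cu1-P2 measures 2.19 Å at the saddle point, against 2.28 Å in the reactant form and 2.21 Å in the product form.

A: And the new bond to boron?

B: C3-B5 is 1.56 Å in the product form. The saddle-point length of C3-B5 is left out, as the method fixes it less well.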